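The ring in which the bonds change has five atoms at the saddle point, and the labels of the reaction as drawn name them: `C[CH:1]=[N+:7]=[N-:4].CC(C)(C)O/[CH:8]=[CH:9]/C>>CC(C)(C)O[C@@H:8]1[N:4]=[N:7][C@H:1](C)[C@H:9]1C`. Read round that ring, the atoms are C1, N7, N4, C8 and C9. On the left, C1 carries a methyl group and is doubly bonded to N7, which bears the formal positive charge, while N4 at the end of the chain bears the formal negative charge. In the second molecule, C8 carries the oxygen of the tert-butyl ether and C9 carries a methyl group. In the product, C1-C9 and N4-C8 are new bonds, and they close a five-membered ring. C1-N7 drops to a single bond, and C9-C8 drops to a single bond.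

The step drawn here, read from left to right, is a 1,3-dipolar cycloaddition of a diazo compound to an alkene.

The saddle point and the minima on both sides were optimised at B3LYP-D3(BJ)/def2-SVP. Every other level discussed here is a single point on those structures, and none of them has structures of its own. How high does the saddle point stand above the two separated molecules, how far does that number differ from level to level, and what is the reaction energy at each? Which of the levels comes closest to the true value is a question this case leaves open.

Unless the sentence names something else, read every energy as electronic energy at B3LYP-D3(BJ)/def2-SVP in the gas phase and every barrier as measured from the separated molecules. At the level of the optimisation, the step has a 12.6 kcal/mol barrier in electronic energy above the separated molecules at B3LYP-D3(BJ)/def2-SVP in the gas phase. For the overall conversion, the same level has a -35.8 kcal/mol reaction energy in electronic energy between the separate, relaxed molecules of the two sides at B3LYP-D3(BJ)/def2-SVP in the gas phase.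

The first comparison changes the basis set alone, and the step then has a 15.1 kcal/mol barrier in electronic energy above the separated molecules at B3LYP-D3(BJ)/def2-TZVP//B3LYP-D3(BJ)/def2-SVP in the gas phase. The overall conversion stands at a -31.5 kcal/mol reaction energy in electronic energy between the separate, relaxed molecules of the two sides at B3LYP-D3(BJ)/def2-TZVP//B3LYP-D3(BJ)/def2-SVP in the gas phase. Set against B3LYP-D3(BJ)/def2-SVP, B3LYP-D3(BJ)/def2-TZVP//B3LYP-D3(BJ)/def2-SVP raises the barrier, counted from the separated molecules, by 2.5 kcal/mol; both barriers are in electronic energy in the gas phase.

A different functional on that same basis set comes next, with a 14.4 kcal/mol barrier in electronic energy above the separated molecules at PBE0-D3(BJ)/def2-TZVP//B3LYP-D3(BJ)/def2-SVP in the gas phase. Its figure for the overall conversion is a -41.0 kcal/mol reaction energy in electronic energy between the separate, relaxed molecules of the two sides at PBE0-D3(BJ)/def2-TZVP//B3LYP-D3(BJ)/def2-SVP in the gas phase. Set against B3LYP-D3(BJ)/def2-SVP, PBE0-D3(BJ)/def2-TZVP//B3LYP-D3(BJ)/def2-SVP raises the barrier, counted from the separated molecules, by 1.8 kcal/mol; both barriers are in electronic energy in the gas phase.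

A third functional on that basis set yields a 16.5 kcal/mol barrier in electronic energy above the separated molecules at ωB97M-V/def2-TZVP//B3LYP-D3(BJ)/def2-SVP in the gas phase. Alongside it stands a -42.6 kcal/mol reaction energy in electronic energy between the separate, relaxed molecules of the two sides at ωB97M-V/def2-TZVP//B3LYP-D3(BJ)/def2-SVP in the gas phase. Set against B3LYP-D3(BJ)/def2-SVP, ωB97M-V/def2-TZVP//B3LYP-D3(BJ)/def2-SVP raises the barrier, counted from the separated molecules, by 3.9 kcal/mol; both barriers are in electronic energy in the gas phase.

The remaining level shares its basis set with the level of the optimisation and differs from it in the functional, giving a 15.9 kcal/mol barrier in electronic energy above the separated molecules at ωB97X-D/def2-SVP//B3LYP-D3(BJ)/def2-SVP in the gas phase. For the overall conversion it has a -43.3 kcal/mol reaction energy in electronic energy between the separate, relaxed molecules of the two sides at ωB97X-D/def2-SVP//B3LYP-D3(BJ)/def2-SVP in the gas phase. Set against B3LYP-D3(BJ)/def2-SVP, ωB97X-D/def2-SVP//B3LYP-D3(BJ)/def2-SVP raises the barrier, counted from the separated molecules, by 3.3 kcal/mol; both barriers are in electronic energy in the gas phase.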